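How high is the barrier in this step, and how close can a forecast from the structures alone come to it?

The forecaster could see the two structures, which bonds change, the level, the medium and what was asked, but every number of the calculation stayed hidden from it. Let us begin from the same place, with the reaction as drawn: `Fc1c(F)c(F)c([N:6]=[N+:7]=[N-:8])c(F)c1F.FC[C:5]#[CH:1]>>FC[c:5]1[n:8][n:7][n:6](-c2c(F)c(F)c(F)c(F)c2F)[cH:1]1`

As drawn, from left to right, this step is a 1,3-dipolar cycloaddition of an azide to an alkyne. Partner A is `[N-:8]=[N+:7]=[N:6]c1c(F)c(F)c(F)c(F)c1F`, which bears N6, N7 and N8, and partner B is `[CH:1]#[C:5]CF`, which bears C1 and C5.

Now read the drawing. N6 carries the pentafluorophenyl ring, and N8 stands at the free end of the three-nitrogen chain. C5 carries the fluoromethyl group, and C1 bears the hydrogen. N6-C1 and N8-C5 are the two bonds that form. The product holds a five-membered ring of three nitrogens and two carbons.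

The forecaster reasoned that the pentafluorophenyl group would lower the orbitals of partner A and make it a better acceptor toward partner B. The fluoromethyl group on partner B was thought to do little for its donor ability. The forecaster judged this pairing reasonably favourable. It still expected a real barrier in free energy, since two closed-shell molecules would have to combine with a loss of entropy.

For the geometry, the forecaster expected the two new bonds to differ. It mistook N8 for the more nucleophilic end of partner A, which in an azide is the substituted nitrogen, here N6. On that mistaken premise, N8-C5 should be the shorter bond at the transition state and N6-C1 the longer. The forecaster pictured both forming bonds still far from their final lengths, and it concluded that the transition state would be early.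

Now the calculation, and first the height of the climb. What follows is free energy (low modes after Grimme, 1 atm) at ωB97M-V/def2-TZVP on geometries from B3LYP-D3(BJ)/def2-SVP in the gas phase, with each barrier counted from the separated molecules, wherever nothing else is named. The climb comes out as a barrier of 29.8 kcal/mol at ωB97M-V/def2-TZVP//B3LYP-D3(BJ)/def2-SVP in the gas phase, in free energy (low modes after Grimme, 1 atm), above the separated molecules. The blind forecast of 24.5 kcal/mol for the barrier in free energy (low modes after Grimme, 1 atm) above the separated molecules at ωB97M-V/def2-TZVP//B3LYP-D3(BJ)/def2-SVP in the gas phase proved 5.3 kcal/mol too low. From end to end, the step has a reaction energy of -53.6 kcal/mol at ωB97M-V/def2-TZVP//B3LYP-D3(BJ)/def2-SVP in the gas phase, in free energy (low modes after Grimme, 1 atm), between the separate, relaxed molecules of the two sides.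

Next comes the shape of the path. In the calculation, the path runs in one stage. The optimised saddle point has N8-C5 measuring 2.15 Å at the transition state. The forecast of 2.15 Å for N8-C5 proved exactly right, which counts as a hit. The other new bond shows N6-C1 measuring 2.20 Å. The forecast of 2.30 Å for N6-C1 proved 0.10 Å too long, which counts as a hit. Set side by side, N6-C1 at the transition state, 2.20 Å, is longer than N8-C5, 2.15 Å. The product carries N6-C1 measuring 1.37 Å at the product end of the path and N8-C5 measuring 1.37 Å.

What of the bonding itself? Bond orders are Wiberg bond orders in the IAO basis and charges are IAO charges, at B3LYP-D3(BJ)/def2-SVP. The bond order of N6-C1 at the transition state, 0.27, and that of N8-C5, 0.30, are about the same. Inside the two partners, the optimised structure carries a C1-C5 bond order of 2.52 at the transition state and an N7-N8 bond order of 2.13.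

How far have the two forming bonds come? N6-C1 has covered 22% of the way to its product bond order, and N8-C5 has covered 23% of the way to its product bond order. On average the two forming bonds stand at 22% of their change in bond order. At the transition state, N8-C5 and N6-C1 are about equally far along. The blind forecast that the transition state would be early holds: this is an early transition state.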